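The bridged molecule `CO[C@@H]1[C@@H](C)[C@H:5]2[N:1]=[N:3][C@:9]1(COC(C)=O)[N:6]=[N:8]2` has two bridgehead carbons, C5 and C9. Three bridges join them: the nitrogen pair N1 and N3, the nitrogen pair N6 and N8, and a pair of ring carbons. C9 carries the acetoxymethyl group and C5 carries one hydrogen. The ring carbon next to C9 holds a methoxy group, and the ring carbon next to C5 holds a methyl group.

The step is drawn as `CO[C@@H]1[C@@H](C)[C@H:5]2[N:1]=[N:3][C@:9]1(COC(C)=O)[N:6]=[N:8]2>>CO[C@@H]1[C@@H](C)[CH:5]=[N:1][N:3]=[C:9]1COC(C)=O.[N:8]#[N:6]`.

As drawn, from left to right, this step is a retro-Diels-Alder loss of dinitrogen from the bridged adduct of an azine and an alkene or allene.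

Which bonds change? Reading the two sides, C9-N6 and N8-C5 break, and N6-N8 rises to a triple bond as that unit leaves as dinitrogen. In the ring that remains, C5-N1 rises to a double bond, C9-N3 rises to a double bond, and N1-N3 drops to a single bond.

How high is the saddle point between these two ends? Does one number answer that for every kind of energy, and from where is the climb counted?

For the bare climb, energies are given in electronic energy at ωB97M-V/def2-TZVP//B3LYP-D3(BJ)/def2-SVP in the gas phase and a barrier is counted from the reactant at its lowest located minimum, unless something else is named. The calculation places it at a barrier of 10.9 kcal/mol above the reactant at its lowest located minimum, in electronic energy at ωB97M-V/def2-TZVP//B3LYP-D3(BJ)/def2-SVP in the gas phase.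

What happens as each thermal term enters? The first correction brings a barrier of 9.2 kcal/mol above the reactant at its lowest located minimum, in electronic energy with zero-point energy at ωB97M-V/def2-TZVP//B3LYP-D3(BJ)/def2-SVP in the gas phase. Enthalpy comes next, with a barrier of 9.3 kcal/mol above the reactant at its lowest located minimum, in enthalpy at ωB97M-V/def2-TZVP//B3LYP-D3(BJ)/def2-SVP in the gas phase. The free energy then stands at a barrier of 9.2 kcal/mol above the reactant at its lowest located minimum, in free energy (harmonic, 1 atm) at ωB97M-V/def2-TZVP//B3LYP-D3(BJ)/def2-SVP in the gas phase. A separate treatment of the low modes gives a barrier of 9.1 kcal/mol above the reactant at its lowest located minimum, in free energy (low modes after Grimme, 1 atm) at ωB97M-V/def2-TZVP//B3LYP-D3(BJ)/def2-SVP in the gas phase.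

What remains of the kinds of energy is the standard state. The standard state of a free energy names the reference to which every species is referred, and for dissolved species that reference is a fixed concentration. On that footing the calculation arrives at a barrier of 9.2 kcal/mol above the reactant at its lowest located minimum, in free energy (harmonic, 1 M) at ωB97M-V/def2-TZVP//B3LYP-D3(BJ)/def2-SVP in the gas phase. With the low modes treated apart, the figure is a barrier of 9.1 kcal/mol above the reactant at its lowest located minimum, in free energy (low modes after Grimme, 1 M) at ωB97M-V/def2-TZVP//B3LYP-D3(BJ)/def2-SVP in the gas phase.

Seen as a shift, going from electronic energy to free energy (harmonic, 1 M) at B3LYP-D3(BJ)/def2-SVP in the gas phase lowers the barrier, counted from the reactant at its lowest located minimum, by 1.7 kcal/mol. For the low-mode treatment, going from electronic energy to free energy (low modes after Grimme, 1 M) at B3LYP-D3(BJ)/def2-SVP in the gas phase lowers the barrier, counted from the reactant at its lowest located minimum, by 1.8 kcal/mol.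

From where does the count start? The figures so far start from the reactant at its lowest located minimum. The minimum at the reactant end of the path is a starting point of its own, and the climb from it is a barrier of 10.9 kcal/mol above the minimum at the reactant end of the path, in electronic energy at ωB97M-V/def2-TZVP//B3LYP-D3(BJ)/def2-SVP in the gas phase.

Where does the step lead? It ends at `CO[C@H]1C(COC(C)=O)=NN=C[C@@H]1C` and dinitrogen.

The step has a reaction energy of -33.9 kcal/mol between the minima at the two ends of the path, in electronic energy at B3LYP-D3(BJ)/def2-SVP in the gas phase.

It also has a reaction energy of -36.8 kcal/mol between the minima at the two ends of the path, in electronic energy at ωB97M-V/def2-TZVP//B3LYP-D3(BJ)/def2-SVP in the gas phase.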